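The bonds to be made and broken stand in the labels of `CO[C:1](=O)[CH-:3][N+:6](C)(C)[CH2:4][C:7](Cl)=[CH2:5]>>CO[C:1](=O)[C@H:3]([CH2:5][C:7](Cl)=[CH2:4])[N:6](C)C`: C5-C3 forms and C4-N6 breaks. The step drawn here, read from left to right, is a [2,3]-sigmatropic rearrangement of an allylic sulfonium or ammonium ylide. The two molecules are isomers, the same atoms connected differently. The ylide on the left carries a positive formal charge on N6 and a negative formal charge on the neighbouring carbon C3. N6 bears two methyl groups, C3 and the methylene carbon C4. C3 bears one hydrogen and the methyl ester group, whose carbonyl carbon is C1. C4 is joined to C7, which carries a chlorine atom and a double bond to the terminal methylene carbon C5. The product `[CH2:4]=[C:7](Cl)[CH2:5][C@@H:3]([C:1](=O)OC)[N:6](C)C` carries no formal charge, and N6 is the nitrogen of a neutral dimethylamino group on C3. C3 is a stereocentre in the drawing, with four different partners: a hydrogen, the ester group, the dimethylamino group and C5. C5 is a methylene carbon between C3 and C7. C5-C7 drops to a single bond and C7-C4 rises to a double bond, with C4 as the terminal methylene carbon of the product. Each reaction energy is taken between the reactant and the product, each at its lowest located minimum; the comparison is of electronic energies in the gas phase; the two levels differ in how the energy is computed, not in the structures: the geometries are those of B3LYP-D3(BJ)/def2-SVP. The reaction energy of this step is -38.8 kcal/mol at B3LYP-D3(BJ)/def2-SVP, -37.3 kcal/mol at B3LYP-D3(BJ)/def2-TZVP; the shift is +1.5 kcal/mol. In this class, with 67 steps counted, the median shift is +5.5 kcal/mol and eight of ten fall between +1.5 kcal/mol and +6.6 kcal/mol; this step is among those counted and lies at the lower end of that span. Given a further step of the class, add 5.5 kcal/mol to the value at B3LYP-D3(BJ)/def2-SVP, and the result estimates that step's reaction energy at B3LYP-D3(BJ)/def2-TZVP; 4.0 kcal/mol is the margin, as far as that span reaches from the median; the margin tells how well the one level can stand in for the other in this class, not how accurate either is; 4.0 kcal/mol of margin on a median of 5.5 kcal/mol is more than half: what carries to a further step is the direction of the shift more than its size. This step by the rule: -38.8 kcal/mol plus 5.5 kcal/mol comes to -33.3 kcal/mol; the calculation at B3LYP-D3(BJ)/def2-TZVP has -37.3 kcal/mol; the difference, 4.0 kcal/mol, is inside the margin; the rule aside, only 1.5 kcal/mol separates the value at B3LYP-D3(BJ)/def2-SVP from the value at B3LYP-D3(BJ)/def2-TZVP: the estimate lies further off than that.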